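Bonds to track in `COCc1cccc([C:2]2=[CH:3][C:4](=[O:7])[C:9](=[O:8])[O:5]2)c1>>COCc1cccc([C:2]([CH:3]=[C:4]=[O:7])=[O:5])c1.[C-:9]#[O+:8]`: O5-C9 and C9-C4 break, and every further change is a change of order between atoms already bonded. The step drawn here, read from left to right, is a loss of carbon monoxide from a furan-2,3-dione to an alpha-oxoketene.

Reactant, for my own bookkeeping. The ring has five atoms, four carbons and one oxygen. Going round it: C2 has a double bond to C3, C3 a single bond to C4, C4 a single bond to C9, C9 a single bond to O5, and O5 a single bond back to C2. C4 and C9 are neighbouring carbonyl carbons, with O7 double-bonded to C4 and O8 double-bonded to C9. C3 carries one hydrogen. C2 carries the aryl group, a benzene ring with a methoxymethyl group meta to the point of attachment. None of the bonds in that aryl group changes, and the same goes for the bond joining it to C2.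

Now the changes, bond by bond. Breaking O5-C9 opens the ring at the oxygen, and O5 stays on C2. Breaking C9-C4 takes C9 out of the carbon chain with O8 still attached. O5-C2 rises to a double bond, giving a ketone carbon at C2 that still bears the aryl group. C3-C2 drops to a single bond and C4-C3 rises to a double bond, while C3 keeps its hydrogen. C4 now bears just C3 and O7, each by a double bond; C4-O7 is drawn double on both sides of the arrow. The open chain of the product ends in that ketene unit. C9 and O8 make up the carbon monoxide: C9-O8, drawn double in the ring, is drawn triple there, with a formal negative charge on C9 and a formal positive charge on O8.

Counted from the reactant at its lowest located minimum; in this class one molecule passes through the saddle point; all at B3LYP-D3(BJ)/def2-SVP, geometries and harmonic frequencies too, as an ideal gas at 298.15 K and 1 atm. The Gibbs free energy of activation is the electronic barrier plus the changes in zero-point energy and thermal enthalpy, plus the entropy term, which is minus the temperature times the change in entropy. A correction of -4.4 kcal/mol leads from 28.6 kcal/mol in electronic energy to 24.2 kcal/mol in free energy. By itself the entropy term is -2.4 kcal/mol: on one molecule's way to the saddle point, translation and nearly all rotation stay as they were. In the 313 reactions counted for this class the median correction is -4.0 kcal/mol, four in five from -4.5 kcal/mol to -3.2 kcal/mol; here it lies inside that range. Taking 4.0 kcal/mol off the electronic barrier of each of these reactions gave the one in free energy to within 0.8 kcal/mol in at least four cases in five: the margin to keep. 28.6 kcal/mol less 4.0 kcal/mol leaves 24.6 kcal/mol; computed: 24.2 kcal/mol; the gap, 0.4 kcal/mol, lies inside the margin.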